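`O=c1o[cH:3][cH:2][cH:4][cH:8]1.c1cc([CH:6]=[CH2:9])ccn1`

I read the drawing atom by atom. C3 carries the ring oxygen. C8 sits next to the ring carbonyl carbon. C2 and C4 lie between them, each with one hydrogen. C6 carries the pyridine ring. C9 is the bare methylene end of the vinyl group. I write the reaction down: `O=c1o[cH:3][cH:2][cH:4][cH:8]1.c1cc([CH:6]=[CH2:9])ccn1>>O=C1O[C@H:3]2[CH:2]=[CH:4][C@@H:8]1[CH2:9][C@H:6]2c1ccncc1`. As drawn, from left to right, this step is a Diels-Alder reaction of a 2-pyrone with an alkene.

Two bonds form, C8-C9 and C3-C6. C9-C6 drops to a single bond. C4-C2 rises to a double bond. The ester group remains in the drawn product as a bridge between C3 and C8.

Now I ask what one would expect from these structures alone. The forecaster expected both new bonds to close across a single saddle point, in one continuous descent. The forecaster reasoned that C8-C9 would change before C3-C6. It expected C9, the free methylene end, to make an easy contact with C8, which it mistook for the most electron-poor end of the diene; in this pyrone that end is the oxygen-bearing C3. It argued that the pyridine ring would get in the way at C6 and would stabilise partial charge there while C3-C6 was still long. The forecaster judged that the pyrone ring would have to give up its delocalization. It assumed that neither partner would be strongly activated. From that it guessed a figure for the barrier. It expected a central transition state, roughly midway between reactant and product in bond formation.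

I leave the expectations there and commit to the path, starting from the reactant end. For the energies I fix one convention: unless something else is named, an energy here is an electronic energy at B3LYP-D3(BJ)/def2-SVP in the gas phase, and a barrier is counted from the complex of the two partners. By bond order is meant the Wiberg bond order in the IAO basis.

I watch C8-C9 and C3-C6 along the way. 4% into the stretch of the path in which the bonds change, the electronic energy at B3LYP-D3(BJ)/def2-SVP in the gas phase stands at 9.8 kcal/mol above the complex of the two partners; C8-C9 is 2.61 Å long (bond order 0.07), C3-C6 is 2.69 Å long (0.05).

Where does the transition state lie? The transition state comes at 49% of the stretch of the path in which the bonds change. The blind forecast that the transition state would be central holds: the two forming bonds have made 41% of their change in bond order at the transition state, on average: by that measure (under 40% early, over 60% late) it is central; where it lies on the way, in per cent of the stretch, is another measure.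

I check C8-C9 and C3-C6 again. 50% into the stretch of the path in which the bonds change, the electronic energy at B3LYP-D3(BJ)/def2-SVP in the gas phase stands at 22.6 kcal/mol above the complex of the two partners; C8-C9 is 2.12 Å long (bond order 0.46), C3-C6 is 2.23 Å long (0.37). The point at 50% of that stretch is not the path's end: its energy stands 38.2 kcal/mol above the minimum at the product end of the path. Next comes a -15.6 kcal/mol reaction energy in electronic energy between the minima at the two ends of the path at B3LYP-D3(BJ)/def2-SVP in the gas phase.

Do C8-C9 and C3-C6 change together or one after the other? C8-C9 reaches half of its change at 52% of the stretch of the path in which the bonds change, and C3-C6 reaches half of its change at 58% of that stretch. As to the sequence, the blind forecast that C8-C9 would change before C3-C6 along the path has the numbers leaning in its favour: they put C8-C9 ahead, though not by enough on every measure for a firm call.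

Does the path have one stage or more? The forecast that the path would run in one stage holds: the path runs in one stage.

How high is the barrier? The calculation gives a barrier in electronic energy above the complex of the two partners at ωB97M-V/def2-TZVP//B3LYP-D3(BJ)/def2-SVP in the gas phase that comes to 25.2 kcal/mol. Beside it stands a barrier in electronic energy above the complex of the two partners at B3LYP-D3(BJ)/def2-SVP in the gas phase that comes to 22.6 kcal/mol. The blind forecast of 24.0 kcal/mol for the barrier in electronic energy above the complex of the two partners at B3LYP-D3(BJ)/def2-SVP in the gas phase was 1.4 kcal/mol too high, which counts as a hit. On the same geometries the more reliable ωB97M-V/def2-TZVP gives this step a reaction energy of -22.9 kcal/mol.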